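`C/[CH:4]=[CH:10]/OC(F)(F)F.CC(C)[C:7](=[O:5])[O:2][OH:1]>>C[C@@H:4]1[C@@H:10](OC(F)(F)F)[O:1]1.CC(C)[C:7]([OH:5])=[O:2]`

`C/[CH:4]=[CH:10]/OC(F)(F)F.Clc1ccc([C:7](=[O:5])[O:2][OH:1])cc1>>C[C@H:4]1[C@H:10](OC(F)(F)F)[O:1]1.Clc1ccc([C:7]([OH:5])=[O:2])cc1`

Taken from left to right as drawn, each of the two reactions is an epoxidation of an alkene by a peracid (the Prilezhaev reaction).

The same alkene stands on the left-hand side of the isopropyl member and of the 4-chlorophenyl member: C4 and C10 are joined by a double bond, C4 bears a methyl group and C10 a trifluoromethoxy group. Its partner on that side is a peracid in each case: C7 carries a doubly bonded O5 and a singly bonded O2, O2 is joined to O1, and O1 bears H1. The right-hand side of each reaction holds two molecules: an epoxide, whose three-membered ring consists of C4, C10 and O1, and a carboxylic acid, in which the former H1 sits on O5. In both reactions, C4-O1, C10-O1 and H1-O5 are new bonds, whereas O1-O2 and O1-H1 are lost. C4-C10 drops to a single bond, C7-O5 drops to a single bond, and O2-C7 rises to a double bond. The one group that is changed is the group on C7: an isopropyl group in the isopropyl member, a 4-chlorophenyl group in the 4-chlorophenyl member. On the left-hand side, this group is bonded to C7 of the peracid, next to the bonds O2-C7 and C7-O5, which change. On the right-hand side, it is bonded to C7 of the acid, in a molecule separate from the epoxide.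

One definition serves both members: right-hand side less left-hand side, taken between the separate, relaxed molecules of the two sides; neither the level nor the medium changes: each number is a reaction energy at B3LYP-D3(BJ)/def2-SVP in the gas phase; structures are not part of the comparison: reactants and products are those of B3LYP-D3(BJ)/def2-SVP, and so are the harmonic frequencies; lower means more negative or less positive, and a lower member is named only where the two differ by more than 1.0 kcal/mol; in the zero-point-corrected energy each molecule's electronic energy is raised by the zero-point energy of its harmonic vibrations. The isopropyl member's reaction energy in electronic energy amounts to -51.5 kcal/mol, the 4-chlorophenyl member's to -52.6 kcal/mol, so that the 4-chlorophenyl member lies 1.1 kcal/mol lower. The reaction energies in the zero-point-corrected energy are -50.1 kcal/mol (the isopropyl member) and -51.1 kcal/mol (the 4-chlorophenyl member): a difference of 1.0 kcal/mol, too close to call. The difference, the 4-chlorophenyl member's reaction energy less the isopropyl member's, is itself a reaction energy: that of a formal exchange, the 4-chlorophenyl member's reaction run forwards and the isopropyl member's run backwards. The shifts from electronic energy to the zero-point-corrected energy are +1.4 kcal/mol (the isopropyl member) and +1.5 kcal/mol (the 4-chlorophenyl member); with its sign, the difference is -1.1 kcal/mol before and -1.0 kcal/mol after the change, 0.1 kcal/mol apart. Within the class (756 counted pairs from 492 reactions), a reaction energy shifts by 1.5 kcal/mol in the median, a difference by 0.1 kcal/mol (sizes only); eight in ten differences change by 0.2 kcal/mol at most; for the 418 pairs that can be ranked in electronic energy, the ranking in the zero-point-corrected energy is the same in 384, reversed in none and too close to call in 34; this pair was itself counted for the class. If a pair is a new one of this class, the difference in electronic energy serves as the estimate in the zero-point-corrected energy, to within 0.2 kcal/mol eight times out of ten; in 384 of the 418 ranked pairs the lower member stays the same; one reaction energy alone shifts by 1.5 kcal/mol in the median, at least double the 0.1 kcal/mol of a difference; the accuracy of the harmonic treatment is not what these counts test. Carried over unchanged, this pair's difference would be off by 0.1 kcal/mol, within the 0.2 kcal/mol allowed; in electronic energy the lower reaction energy belongs to the 4-chlorophenyl member; in the zero-point-corrected energy the call is too close.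

How often such an estimate holds was counted on some computed cases of the class; for further cases it may hold less often.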